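`C[B:2](C)[O:6][C:8](c1ccc(Cl)cc1)=[CH2:1].[CH2:4]=[O:3]`

Start with the ring of six reacting atoms in which the bonds change; you can pick out B2, O6, C8, C1, C4 and O3 in this drawing: `C[B:2](C)[O:6][C:8](c1ccc(Cl)cc1)=[CH2:1].[CH2:4]=[O:3]>>C[B:2](C)[O:3][CH2:4][CH2:1][C:8](c1ccc(Cl)cc1)=[O:6]`. The step drawn here, read from left to right, is an aldol addition of a boron enolate to an aldehyde over a ring of six in which boron passes from the enolate's oxygen to the aldehyde's.

What do you have on the left? One molecule is the enolate, `[CH2:1]=[C:8]([O:6][B:2](C)C)c1ccc(Cl)cc1`. Its carbon C8 is doubly bonded to the terminal methylene carbon C1. The same carbon C8 bears a para-chlorophenyl group, and its oxygen O6 is bonded to B2. Two methyl groups stand on boron. The other molecule is formaldehyde, `[CH2:4]=[O:3]`, the smallest aldehyde: C4 carries two hydrogens and is doubly bonded to O3, so there is no carbon substituent at that reacting carbon.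

And on the right? You have one molecule, `C[B:2](C)[O:3][CH2:4][CH2:1][C:8](=[O:6])c1ccc(Cl)cc1`, a ketone with its carbonyl group at C8. A chain of two methylene groups, C1 and C4, runs from that carbonyl carbon to O3, and O3 carries the boron.

Which bonds are new on the product side? Two of them: C1-C4 forms between the two carbons that came from separate molecules, and B2-O3 forms between boron and the aldehyde's oxygen. Which bond is gone? O6-B2 breaks, and O6 is left without boron. In the drawing, C8-O6 rises to a double bond. C1-C8 drops to a single bond. O3-C4 drops to a single bond as well.

Throughout this class two molecules become one; a reaction energy here is the product side's energy less the reactant side's, taken between the separate, relaxed molecules of the two sides; geometries, harmonic frequencies and energies are all computed at B3LYP-D3(BJ)/def2-SVP in the gas phase; each species counts as an ideal gas at 1 atm, 298.15 K; what is called the entropy term is minus the temperature times the change of entropy: plus where entropy is lost, minus where it is gained. A correction of +16.6 kcal/mol leads from this step's reaction energy of -37.1 kcal/mol in electronic energy to -20.5 kcal/mol in free energy. By itself the entropy term is +12.8 kcal/mol: of two molecules' translation and rotation only one molecule's is left in the product; beside the entropy term stands +3.8 kcal/mol of zero-point energy and thermal enthalpy. Taking every class together, over 30,148 computed steps in which two molecules become one, none larger than 28 non-hydrogen atoms, the corrections have their median at +18.1 kcal/mol; +16.0 kcal/mol to +19.8 kcal/mol holds four in five; a step of an unknown class can go by the rule by the count of molecules: add 18.1 kcal/mol to its electronic reaction energy, with a margin of 2.1 kcal/mol. That count is mostly of cycloadditions, though, and a whole class of any kind can lie outside its margin, often at about 15 kcal/mol. Counting this class alone, 70 steps give a median correction of +16.3 kcal/mol, four in five between +15.0 kcal/mol and +16.9 kcal/mol; this step's own correction lies inside that range. With the class known, add 16.3 kcal/mol to a further step's electronic reaction energy to get the one in free energy, with a margin of 1.3 kcal/mol, which is that range's greatest distance from the median and holds at least four in five of the counted corrections; a margin here is on the correction alone, not on the reaction energy's own accuracy. Worked on this step, the rule by the count of molecules gives -19.0 kcal/mol; the calculation has -20.5 kcal/mol; the two lie 1.5 kcal/mol apart, inside the count's margin of 2.1 kcal/mol. The class's rule yields -37.1 kcal/mol plus 16.3 kcal/mol, that is -20.8 kcal/mol, and leaves 0.3 kcal/mol to the computed -20.5 kcal/mol: inside the class's margin of 1.3 kcal/mol; of the two the class's rule lands nearer.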